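`CN(C)C(=O)[C:4]1=[C:7](C)[CH2:5][O:8][C:9](=O)[CH2:2]1`

Let us begin with what is drawn on the board. C4 carries the dimethylamide group and C7 carries a methyl group, and these two atoms share the ring double bond. C4 is also bonded to the methylene C2, which leads on to the carbonyl carbon C9. C7 is bonded to the methylene C5, which leads on to the ring oxygen O8. The ring as drawn has six atoms. We write the whole step out: `CN(C)C(=O)[C:4]1=[C:7](C)[CH2:5][O:8][C:9](=O)[CH2:2]1>>CN(C)C(=O)[C:4]([C:7](C)=[CH2:5])=[CH2:2].O=[C:9]=[O:8]`. As drawn, from left to right, this step is a retro-hetero-Diels-Alder loss of carbon dioxide from a 3,6-dihydro-2-pyranone to a diene. Reading across the arrow, C2-C9 and C5-O8 break, C4-C7 drops to a single bond, and C2-C4, C7-C5 and O8-C9 each rise to a double bond.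

What would one expect from these structures alone? The forecaster pictured six electrons moving in one cyclic array and expected limited help from that loop. The forecaster reasoned that both breaking bonds were ordinary single bonds. The forecaster thought the amide on C4 would slightly weaken the adjacent C2-C9 bond. It expected a small push from the methyl on C7. It expected a barrier somewhat below that of the unsubstituted parent. The forecaster argued that trading two single bonds for two pi bonds would be roughly balanced. It expected carbon dioxide and the conjugated diene to pull the products beneath the reactant in electronic energy.

Now we need energies. Energies are given in electronic energy at ωB97M-V/def2-TZVP//B3LYP-D3(BJ)/def2-SVP in the gas phase, unless something else is named, and a barrier is counted from the reactant at its lowest located minimum. The calculation arrives at a barrier of 45.7 kcal/mol in electronic energy above the reactant at its lowest located minimum at ωB97M-V/def2-TZVP//B3LYP-D3(BJ)/def2-SVP in the gas phase. On the height of this saddle point, the blind forecast of 38.0 kcal/mol for the barrier in electronic energy above the reactant at its lowest located minimum at ωB97M-V/def2-TZVP//B3LYP-D3(BJ)/def2-SVP in the gas phase came out 7.7 kcal/mol too low.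

From where do we count? The minimum at the reactant end of the path is a starting point of its own, and from it we read a barrier of 45.5 kcal/mol in electronic energy above the minimum at the reactant end of the path at ωB97M-V/def2-TZVP//B3LYP-D3(BJ)/def2-SVP in the gas phase.

We turn to the level of theory. On the geometries optimised at B3LYP-D3(BJ)/def2-SVP, the saddle point's and those of the minima on both sides, the barrier in electronic energy above the reactant at its lowest located minimum in the gas phase comes to 39.5 kcal/mol at B3LYP-D3(BJ)/def2-SVP, 36.8 kcal/mol at B3LYP-D3(BJ)/def2-TZVP, 46.4 kcal/mol at M06-2X/6-311+G(d,p), 47.4 kcal/mol at M06-2X/def2-TZVP and 45.7 kcal/mol at ωB97M-V/def2-TZVP. We take the shifts one at a time. Going from B3LYP-D3(BJ)/def2-SVP to B3LYP-D3(BJ)/def2-TZVP//B3LYP-D3(BJ)/def2-SVP, in electronic energy in the gas phase, lowers the barrier, counted from the reactant at its lowest located minimum, by 2.8 kcal/mol. On the next line of the board, going from B3LYP-D3(BJ)/def2-SVP to M06-2X/6-311+G(d,p)//B3LYP-D3(BJ)/def2-SVP, in electronic energy in the gas phase, raises the barrier, counted from the reactant at its lowest located minimum, by 6.9 kcal/mol. On the line beneath it, going from B3LYP-D3(BJ)/def2-SVP to M06-2X/def2-TZVP//B3LYP-D3(BJ)/def2-SVP, in electronic energy in the gas phase, raises the barrier, counted from the reactant at its lowest located minimum, by 7.8 kcal/mol.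

Where does the step lead? We find a reaction energy of 3.9 kcal/mol in electronic energy between the separate, relaxed molecules of the two sides at ωB97M-V/def2-TZVP//B3LYP-D3(BJ)/def2-SVP in the gas phase. The blind forecast of -8.0 kcal/mol for the reaction energy in electronic energy between the separate, relaxed molecules of the two sides at ωB97M-V/def2-TZVP//B3LYP-D3(BJ)/def2-SVP in the gas phase came out 11.9 kcal/mol too low. We read a reaction energy of 2.2 kcal/mol in electronic energy between the minima at the two ends of the path at ωB97M-V/def2-TZVP//B3LYP-D3(BJ)/def2-SVP in the gas phase. We also write down a reaction energy of 1.7 kcal/mol in electronic energy between the minima at the two ends of the path at B3LYP-D3(BJ)/def2-SVP in the gas phase.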